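`C[c:3]1[n:11][cH:2][cH:9][n:7][n:8]1.C/[CH:5]=[CH:10]/C=O>>C[C@@:3]12[N:11]=[CH:2][C@@H:9]([N:7]=[N:8]1)[C@H:5](C)[C@H:10]2C=O`

`C[c:3]1[n:11][cH:2][cH:9][n:7][n:8]1.C/[CH:5]=[CH:10]/CO>>C[C@:3]12[N:11]=[CH:2][C@H:9]([N:7]=[N:8]1)[C@@H:5](C)[C@@H:10]2CO`

As drawn, from left to right, either reaction is a Diels-Alder reaction of an azine with an alkene or allene.

The single change between the two structures is the group on C10: a formyl group in the formyl member, a hydroxymethyl group in the hydroxymethyl member. This group stands directly on a reacting atom: C10 bonds to C3 in both reactions. The azine is the same molecule in both members, a methyltriazine: a six-membered ring of C3, N11, C2, C9, N7 and N8, with the methyl group on C3. The alkene partner is crotonaldehyde in the formyl member and crotyl alcohol in the hydroxymethyl member; in each, a trans double bond C10-C5 links C10 to C5, which bears a methyl group. Two bonds form in both reactions: C3-C10 and C9-C5. No bond breaks as drawn. C10-C5 drops to a single bond. In the azine ring, N8-N7 and N11-C2 rise to double bonds; C3-N8, N7-C9, C3-N11 and C2-C9 drop to single bonds. Each product is bicyclic, with C3 and C9 as bridgeheads linked by three two-atom bridges: N8 and N7, N11 and C2, C10 and C5. The formyl member's product keeps its formyl group on C10, the hydroxymethyl member's its hydroxymethyl group, and a methyl group stands on each of C3 and C5.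

The zero of both barriers is the separated molecules; the numbers compared are electronic energies in the gas phase; which barrier is the lower is said only for gaps over 1.0 kcal/mol; the energies at both levels rest on the geometries optimised at B3LYP-D3(BJ)/def2-SVP.

The formyl member comes to a barrier of 17.4 kcal/mol at B3LYP-D3(BJ)/def2-SVP, the hydroxymethyl member to one of 13.5 kcal/mol; the hydroxymethyl member's is the lower by 3.9 kcal/mol.

The barriers at B3LYP-D3(BJ)/def2-TZVP are 21.7 kcal/mol for the formyl member and 19.0 kcal/mol for the hydroxymethyl member; the gap is 2.7 kcal/mol, and the lower barrier is the hydroxymethyl member's.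

The barriers move by +4.3 kcal/mol for the formyl member and by +5.5 kcal/mol for the hydroxymethyl member between B3LYP-D3(BJ)/def2-SVP and B3LYP-D3(BJ)/def2-TZVP; taken as the hydroxymethyl member's barrier less the formyl member's, the gap is -3.9 kcal/mol at B3LYP-D3(BJ)/def2-SVP and -2.7 kcal/mol at B3LYP-D3(BJ)/def2-TZVP, a move of 1.2 kcal/mol.

Over 406 counted pairs, made of 314 reactions of this class, the same change of level moves a barrier by 4.3 kcal/mol in the median and a pair's gap by 0.6 kcal/mol, sizes without sign; eight of ten gaps move by 1.3 kcal/mol or less; counted over the 254 pairs whose gap is called at B3LYP-D3(BJ)/def2-SVP: the same order at B3LYP-D3(BJ)/def2-TZVP in 203, the other order in none, too close to call in 51; this pair is one of those counted.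

As for a further pair of this class, take the gap at B3LYP-D3(BJ)/def2-SVP as the estimate of the gap at B3LYP-D3(BJ)/def2-TZVP, usually to within 1.3 kcal/mol; a barrier by itself moves by 4.3 kcal/mol in the median, at least twice as far as a gap (0.6 kcal/mol); what is counted is how the change of level carries through a pair, not the error of either level.

Worked on this pair: a move of 1.2 kcal/mol, within the 1.3 kcal/mol that eight of ten keep; the hydroxymethyl member has the lower barrier at B3LYP-D3(BJ)/def2-SVP and at B3LYP-D3(BJ)/def2-TZVP alike: the order holds.

How often such an estimate holds was counted on some computed cases of the class; for further cases it may hold less often.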